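Two bonds have to be made in `CO[c:5]1o[cH:9][cH:6][cH:3]1.c1cncc(C[CH:4]=[O:8])c1>>CO[C@@:5]12O[C@@H:9]([CH:6]=[CH:3]1)[C@@H:4](Cc1cccnc1)[O:8]2`: C9-C4 and C5-O8. And which have to be broken? None outright, as drawn.

Read the left side with me. The five-membered ring carries a methoxy group on C5, and its ring oxygen is bonded to both C5 and C9. The second molecule ends in an aldehyde group, with C4 double-bonded to O8, and a methylene links C4 to a pyridine ring. Now read the right side. C9 is bonded to C4 and C5 to O8, so a new ring closes across the old one. C5 now holds three oxygens: the methoxy oxygen, the old ring oxygen and O8. C4-O8 drops to a single bond, C9-C6 and C3-C5 drop to single bonds, and C6-C3 rises to a double bond. The step drawn here, read from left to right, is a hetero-Diels-Alder reaction of a diene with a heterodienophile. At the saddle point the reacting atoms form a ring of six atoms, and the transition state is endo.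

That saddle point and the minima on both sides were optimised at B3LYP-D3(BJ)/def2-SVP in the gas phase. Every other level you will meet today is a single point on those same geometries. So what does a change of level do to the barrier? How high does the barrier stand at each level? And what becomes of the reaction energy? For all that comes, energies are given in electronic energy at B3LYP-D3(BJ)/def2-SVP in the gas phase and a barrier is counted from the separated molecules, unless something else is named.

Take the shifts one level at a time. Keep the basis set and change the functional: from B3LYP-D3(BJ)/def2-SVP to B3LYP/def2-SVP//B3LYP-D3(BJ)/def2-SVP the barrier, counted from the separated molecules, rises by 7.0 kcal/mol; both barriers are in electronic energy in the gas phase. Now hold the functional and change the basis set: from B3LYP-D3(BJ)/def2-SVP to B3LYP-D3(BJ)/def2-TZVP//B3LYP-D3(BJ)/def2-SVP the barrier, counted from the separated molecules, rises by 4.6 kcal/mol; both barriers are in electronic energy in the gas phase. Next you meet another functional with another basis set: from B3LYP-D3(BJ)/def2-SVP to M06-2X/6-31G(d)//B3LYP-D3(BJ)/def2-SVP the barrier, counted from the separated molecules, moves by 0.4 kcal/mol: the two values count as about the same; both barriers are in electronic energy in the gas phase. Then a further functional enters: from B3LYP-D3(BJ)/def2-SVP to ωB97X-D/6-311+G(d,p)//B3LYP-D3(BJ)/def2-SVP the barrier, counted from the separated molecules, rises by 3.9 kcal/mol; both barriers are in electronic energy in the gas phase. Keep that one and change its basis set: from B3LYP-D3(BJ)/def2-SVP to ωB97X-D/def2-TZVP//B3LYP-D3(BJ)/def2-SVP the barrier, counted from the separated molecules, rises by 5.9 kcal/mol; both barriers are in electronic energy in the gas phase.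

How high is the barrier itself, then? In the calculation, with the saddle point and the minima on both sides kept as optimised at B3LYP-D3(BJ)/def2-SVP, the barrier in electronic energy above the separated molecules in the gas phase comes to 10.8 kcal/mol at B3LYP-D3(BJ)/def2-SVP, 17.8 kcal/mol at B3LYP/def2-SVP, 15.4 kcal/mol at B3LYP-D3(BJ)/def2-TZVP, 11.2 kcal/mol at M06-2X/6-31G(d), 14.7 kcal/mol at ωB97X-D/6-311+G(d,p) and 16.7 kcal/mol at ωB97X-D/def2-TZVP.

Now the reaction energies, level by level in the same order. The geometry's own level yields a -3.0 kcal/mol reaction energy at B3LYP-D3(BJ)/def2-SVP in the gas phase, in electronic energy, between the separate, relaxed molecules of the two sides. Next stand a 4.2 kcal/mol reaction energy at B3LYP/def2-SVP//B3LYP-D3(BJ)/def2-SVP in the gas phase, in electronic energy, between the separate, relaxed molecules of the two sides and a 2.7 kcal/mol reaction energy at B3LYP-D3(BJ)/def2-TZVP//B3LYP-D3(BJ)/def2-SVP in the gas phase, in electronic energy, between the separate, relaxed molecules of the two sides. After them you find a -10.4 kcal/mol reaction energy at M06-2X/6-31G(d)//B3LYP-D3(BJ)/def2-SVP in the gas phase, in electronic energy, between the separate, relaxed molecules of the two sides. The remaining two are a -3.9 kcal/mol reaction energy at ωB97X-D/6-311+G(d,p)//B3LYP-D3(BJ)/def2-SVP in the gas phase, in electronic energy, between the separate, relaxed molecules of the two sides and a -1.9 kcal/mol reaction energy at ωB97X-D/def2-TZVP//B3LYP-D3(BJ)/def2-SVP in the gas phase, in electronic energy, between the separate, relaxed molecules of the two sides.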